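Which groups sit at the reacting atoms of `C[n:3]1[n:1][n:7][c:6](-c2ccc(-c3ccncc3)o2)[n:2]1>>C[N-:3][N+:2]#[C:6]c1ccc(-c2ccncc2)o1.[N:1]#[N:7]`? A methyl group stands on N3, and a furan ring stands on C6 through one of its ring carbons; N1, N7 and N2 bear ring bonds alone. As drawn, from left to right, this step is a loss of dinitrogen from a 2-substituted tetrazole to a nitrile imine.

What is the molecule on the left? Its core is a five-membered ring of four nitrogens and one carbon, linked in the order N3, N1, N7, C6, N2 and back to N3. The methyl-bearing N3 lies between N1 and N2, and C6 lies between N7 and N2. The furan ring holds a pyridine ring at its other carbon next to the ring oxygen, joined through the pyridine carbon opposite the pyridine nitrogen.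

What stands on the right? Two separate molecules. One is dinitrogen, made of N1 and N7 alone, joined by a triple bond. The other is an open chain: the methyl group on N3, then N2, then C6, with the furan and pyridine rings beyond C6. N3 carries a formal negative charge, N2 carries a formal positive charge, and C6-N2 is drawn as a triple bond.

Which pairs of atoms are bonded on the right that were unbonded on the left? None. Which bonds are gone? Two bonds break, C6-N7 and N3-N1, the two ring bonds that tie the N1-N7 unit to the remaining ring atoms, and the ring opens.

The geometries come from B3LYP-D3(BJ)/def2-SVP and stay the same at both levels; the comparison is of electronic energies in the gas phase; by reaction energy is meant the difference between the separate, relaxed molecules of the two sides. This step's reaction energy is 24.5 kcal/mol at B3LYP-D3(BJ)/def2-SVP and 17.4 kcal/mol at B3LYP-D3(BJ)/def2-TZVP: the reaction energy shifts by -7.1 kcal/mol. For this class (274 counted steps), the same change of level shifts the reaction energy by -7.1 kcal/mol in the median, by -7.6 kcal/mol to -6.4 kcal/mol in eight of ten; among those counted, this step lies inside that span. For a further step in this class, its reaction energy at B3LYP-D3(BJ)/def2-SVP less 7.1 kcal/mol stands for the one at B3LYP-D3(BJ)/def2-TZVP; 0.7 kcal/mol is the margin, that span's farthest reach from its median; the margin tells how well the one level can stand in for the other in this class, not how accurate either is. On this step 24.5 kcal/mol less 7.1 kcal/mol gives 17.4 kcal/mol, which is the value computed at B3LYP-D3(BJ)/def2-TZVP to the tenth.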